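The case starts from the reaction as drawn, `CC(=O)/[CH:8]=[N+:6](\C)[CH2-:3].C[CH:9]=[CH2:2]>>CC(=O)[C@@H:8]1[N:6](C)[CH2:3][C@H:9](C)[CH2:2]1`. On the left-hand molecule, C8 carries an acetyl group and a single hydrogen, N6 carries a methyl group and the formal positive charge, and C3 is a methylene end with the formal negative charge. In the alkene, C9 carries a methyl group and C2 is a methylene end. The drawing pairs these atoms: C8-C2 forms, joining the carbon with the acetyl group to the methylene end of the alkene, and C3-C9 forms, joining the other methylene end to the carbon with the methyl group. C2-C9 and N6-C8 each drop to a single bond. The product has a five-membered ring of C8, N6, C3, C9 and C2, with the acetyl group on C8 and methyl groups on N6 and C9.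

The step drawn here, read from left to right, is a 1,3-dipolar cycloaddition of an azomethine ylide to an alkene.

The saddle point of this step, endo in shape and with the acetyl carbonyl group s-cis to the reacting N6-C8 double bond, and the minima on both sides were optimised at B3LYP-D3(BJ)/def2-SVP in the gas phase; each other level discussed here is a single point on those geometries. The discussion stays with this one saddle point and ranks none of the levels. How high is the barrier to this step, and how far does that number differ from level to level? What reaction energy goes with it at each level?

In what comes, unless something else is named, an energy here is an electronic energy at B3LYP-D3(BJ)/def2-SVP in the gas phase and a barrier is counted from the separated molecules.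

The shifts come ahead of the barriers themselves. Taking the level with the Pople-style name of its basis set, set against B3LYP-D3(BJ)/def2-SVP, M06-2X/6-311+G(d,p)//B3LYP-D3(BJ)/def2-SVP raises the barrier, counted from the separated molecules, by 2.1 kcal/mol; both barriers are in electronic energy in the gas phase. For the remaining level, set against B3LYP-D3(BJ)/def2-SVP, M06-2X/def2-TZVP//B3LYP-D3(BJ)/def2-SVP raises the barrier, counted from the separated molecules, by 3.7 kcal/mol; both barriers are in electronic energy in the gas phase. As for the barriers themselves, keeping the structures of the saddle point and of the minima on both sides as B3LYP-D3(BJ)/def2-SVP gave them, the barrier in electronic energy above the separated molecules in the gas phase is 2.3 kcal/mol at B3LYP-D3(BJ)/def2-SVP, 4.4 kcal/mol at M06-2X/6-311+G(d,p) and 6.0 kcal/mol at M06-2X/def2-TZVP.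

Now the reaction energies, with the levels in the same order. For the step as drawn, the calculation gives a reaction energy of -53.1 kcal/mol at B3LYP-D3(BJ)/def2-SVP in the gas phase, in electronic energy, between the separate, relaxed molecules of the two sides. Next comes a reaction energy of -58.7 kcal/mol at M06-2X/6-311+G(d,p)//B3LYP-D3(BJ)/def2-SVP in the gas phase, in electronic energy, between the separate, relaxed molecules of the two sides. The third entry is a reaction energy of -56.1 kcal/mol at M06-2X/def2-TZVP//B3LYP-D3(BJ)/def2-SVP in the gas phase, in electronic energy, between the separate, relaxed molecules of the two sides.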